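`CC[C:3]#[N+:8][N-:4]c1ccccc1.C[C:2]#[CH:5]>>CC[c:3]1[n:8][n:4](-c2ccccc2)[cH:5][c:2]1C`

`CC[C:3]#[N+:8][N-:4]c1ccccc1.CS[C:2]#[CH:5]>>CC[c:3]1[n:8][n:4](-c2ccccc2)[cH:5][c:2]1SC`

As drawn, from left to right, either reaction is a 1,3-dipolar cycloaddition of a nitrile imine to an alkyne.

The single change between the two structures is the group on C2: the methyl member carries a methyl group on that carbon, the methylthio member a methylthio group, attached through its sulfur atom. All else in the two reactions is identical. The partner shared by both members is a nitrile imine, a chain of C3, N8 and N4 with a triple bond between C3 and N8, a formal positive charge on N8 and a formal negative charge on N4. An ethyl group stands on C3 and a phenyl group on N4. The other partner is a terminal alkyne in which C2 and C5 are joined by a triple bond, and C5 bears a hydrogen atom. Two bonds form, C3-C2 and N4-C5, joining the ends of the chain to the ends of the alkyne. No bond breaks as drawn: the C3-N8 and C2-C5 links persist as ring bonds of the product. The changed group sits directly on a reacting atom: C2 is one of the two atoms of the new C3-C2 bond. Each product is a pyrazole, a five-membered ring with two adjacent nitrogen atoms. The ring runs through C3, N8, N4, C5 and C2 in this order, with the ethyl group and the changed group on neighbouring ring carbons, the phenyl group on N4 and the hydrogen atom on C5.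

The numbers compared are electronic energies in the gas phase; the energies at both levels rest on the geometries optimised at B3LYP-D3(BJ)/def2-SVP; no lower barrier is named where the two lie within 1.0 kcal/mol; for either member a barrier is the height above the separated molecules.

The barriers at M06-2X/def2-TZVP are 11.4 kcal/mol for the methyl member and 6.8 kcal/mol for the methylthio member: the methylthio member has the lower barrier, by 4.6 kcal/mol.

At ωB97M-V/def2-TZVP one finds a barrier of 9.6 kcal/mol for the methyl member and of 4.9 kcal/mol for the methylthio member; the gap is 4.7 kcal/mol, and the lower barrier is the methylthio member's.

The methyl member's barrier moves by -1.8 kcal/mol from M06-2X/def2-TZVP to ωB97M-V/def2-TZVP, the methylthio member's by -1.9 kcal/mol; taken as the methylthio member's barrier less the methyl member's, the gap is -4.6 kcal/mol at M06-2X/def2-TZVP and -4.7 kcal/mol at ωB97M-V/def2-TZVP, a move of 0.1 kcal/mol.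

Over 97 counted pairs, made of 120 reactions of this class, 1.6 kcal/mol is the median size of a barrier's move and 0.2 kcal/mol that of a gap's; eight of ten gaps move by 0.6 kcal/mol or less; counted over the 60 pairs whose gap is called at M06-2X/def2-TZVP: the same order at ωB97M-V/def2-TZVP in 56, the other order in none, too close to call in 4; this pair is one of those counted.

As for a further pair of this class, what the gap is at M06-2X/def2-TZVP serves as the estimate at ωB97M-V/def2-TZVP, and eight of ten stay within 0.6 kcal/mol of that; a barrier by itself moves by 1.6 kcal/mol in the median, at least twice as far as a gap (0.2 kcal/mol); what is counted is what the change of level does to a pair's gap, not the error of either level.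

Here the gap moves by 0.1 kcal/mol, which is within the allowance of 0.6 kcal/mol; the pair's order holds: the methylthio member has the lower barrier at M06-2X/def2-TZVP and at ωB97M-V/def2-TZVP.

How often such an estimate holds was counted on some computed cases of the class; for further cases it may hold less often.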